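`N[C:5](C/[CH:4]=[CH:8]\N)=[CH2:6]`

An amino group sits on C5 and a second one on C8 in the step `N[C:5](C/[CH:4]=[CH:8]\N)=[CH2:6]>>N[C:5]12C[CH:4]1[CH:8](N)[CH2:6]2`; C4 and C8 each bear one hydrogen, and C6 bears two. Two carbon-carbon bonds form and two carbon-carbon double bonds become single bonds: this step and the other members of its class, steps that start from one molecule, taken from a public data set and computed anew, share this pattern of bonds. The sorting looks at the changing bonds and at which of them share an atom, at nothing beyond in the molecule; the members hold up to 9 non-hydrogen atoms.

What is the starting molecule? It is an open chain of five carbons, a diene whose two double bonds, C5-C6 and C8-C4, are separated by one methylene group. That methylene joins C5 to C4. C5 carries an amino group and the methylene, and its double bond runs to C6, a methylene end. C8 stands at the other end of the chain.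

Which atoms pair up? C5-C4 forms between the two carbons that flank the methylene. C8-C6 forms between the two ends of the chain. C5-C6 drops to a single bond, and C8-C4 drops to a single bond.

What is new in the product? The molecule is bicyclic: a three-membered ring, closed through the methylene, shares the new C5-C4 bond with a four-membered ring of C5, C4, C8 and C6. C5 is a ring-fusion carbon with its amino group and no hydrogen, and C4 is the ring-fusion carbon with one hydrogen. C8 holds an amino group and one hydrogen, and C6 is a ring methylene.

Both barriers are electronic energies in the gas phase, counted from the minimum at the reactant end of the path, on geometries from B3LYP-D3(BJ)/def2-SVP. At B3LYP/def2-SVP this step's barrier is 63.6 kcal/mol, at B3LYP-D3(BJ)/def2-SVP 63.3 kcal/mol: a move by -0.3 kcal/mol. Eight of ten of the 53 steps of its class computed alike show a move between -1.6 kcal/mol and +0.1 kcal/mol, with a median of -0.3 kcal/mol: this step lies inside that span. A small median move, -0.3 kcal/mol: the allowance is what to mind; take the barrier at B3LYP/def2-SVP of a next step computed alike and add the median of its class; the barrier at B3LYP-D3(BJ)/def2-SVP should lie within 1.3 kcal/mol of that: eight of ten or more of the counted steps lay inside. Left as it stands, this step's 63.6 kcal/mol at B3LYP/def2-SVP lies 0.3 kcal/mol from its barrier at B3LYP-D3(BJ)/def2-SVP; adding the median gives 63.3 kcal/mol and leaves 0.0 kcal/mol: within the allowance. The 53 steps counted include this step.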